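Structures first. In the diene `CC/[CH:8]=[CH:1]/[CH:3]=[CH2:6]` the terminal carbon C8 carries an ethyl group, and the other terminus, C6, is a bare methylene end. In the alkene `C/[CH:2]=[CH:4]/[N+](=O)[O-]` C4 carries the nitro group and C2 carries a methyl group. Both partners have two unequal ends, which leaves two ways to pair them. The ortho pairing joins C6 to C2 and C8 to C4. The meta pairing joins C6 to C4 and C8 to C2. Each pairing comes as an exo and an endo path, four paths in all. The exo meta path ends at `CC[C@@H:8]1[CH:1]=[CH:3][CH2:6][C@@H:4]([N+](=O)[O-])[C@@H:2]1C`, the endo ortho path at `CC[C@@H:8]1[CH:1]=[CH:3][CH2:6][C@@H:2](C)[C@@H:4]1[N+](=O)[O-]`, the exo ortho path at `CC[C@H:8]1[CH:1]=[CH:3][CH2:6][C@@H:2](C)[C@@H:4]1[N+](=O)[O-]` and the endo meta path at `CC[C@@H:8]1[CH:1]=[CH:3][CH2:6][C@H:4]([N+](=O)[O-])[C@H:2]1C`. On every path the reacting atoms form a ring of six atoms at the transition state. Two new carbon-carbon bonds form, C3-C1 rises to a double bond, and C6-C3, C1-C8 and C2-C4 each drop to a single bond.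

The forecaster reasoned that the ethyl group on C8 would enlarge the frontier coefficient on the far terminus C6. It reasoned that the nitro group on C4 would polarise the double bond and make C2 the most electrophilic site. The forecaster expected that the strongest early bonding would be between C6 and C2, and that the ortho paths should lie below the meta paths. The meta pairing was expected to mismatch the large coefficients. The forecaster thought that a nitro group in the endo arrangement would gain a stabilising interaction with the developing pi system. The forecaster judged that endo should lie below exo within each pairing.

Unless something else is named, an energy here is an electronic energy at ωB97M-V/def2-TZVP on geometries from B3LYP-D3(BJ)/def2-SVP in the gas phase, and a barrier is counted from the separated molecules. On the ordering of the four paths, the blind forecast that the barriers would rise in the order the endo ortho path, the exo ortho path, the endo meta path and the exo meta path holds as far as the calculation tells them apart: in rising order of the barrier in electronic energy above the separated molecules at ωB97M-V/def2-TZVP//B3LYP-D3(BJ)/def2-SVP in the gas phase: the exo ortho path, 15.3 kcal/mol, and the endo ortho path, 15.8 kcal/mol, about the same; the exo meta path, 16.9 kcal/mol, and the endo meta path, 17.8 kcal/mol, about the same.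

Inside the ortho pairing, the barrier in electronic energy above the separated molecules at ωB97M-V/def2-TZVP//B3LYP-D3(BJ)/def2-SVP in the gas phase of the exo ortho path and that of the endo ortho path lie 0.5 kcal/mol apart, which counts as about the same. The exo ortho path and the endo ortho path lie too close to name a winner. Comparing the two exo paths, the barrier in electronic energy above the separated molecules at ωB97M-V/def2-TZVP//B3LYP-D3(BJ)/def2-SVP in the gas phase of the exo ortho path lies 1.6 kcal/mol below that of the exo meta path. Over all four paths the calculation shows a range of 2.5 kcal/mol between the lowest and the highest value of the barrier in electronic energy above the separated molecules at ωB97M-V/def2-TZVP//B3LYP-D3(BJ)/def2-SVP in the gas phase in the series. At the product end, in rising order of the reaction energy in electronic energy between the separate, relaxed molecules of the two sides at ωB97M-V/def2-TZVP//B3LYP-D3(BJ)/def2-SVP in the gas phase: the exo ortho path, -48.6 kcal/mol; the endo meta path, -46.7 kcal/mol, and the endo ortho path, -46.2 kcal/mol, and the exo meta path, -46.2 kcal/mol, about the same.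

The next thing to read is the pair of forming bonds at each transition state. By bond order is meant the Wiberg bond order in the IAO basis, by charge the IAO charge, at B3LYP-D3(BJ)/def2-SVP. The transition state is early in all four paths. Take the exo meta path: C6-C4 at the transition state of the exo meta path, 2.33 Å, is longer than C8-C2, 2.16 Å. On the endo ortho path, C8-C4 at the transition state of the endo ortho path, 2.49 Å, is longer than C6-C2, 2.08 Å, and at the transition state of the endo ortho path, C6-C2 is further along than C8-C4. The exo ortho path has its own pair of distances: C8-C4 at the transition state of the exo ortho path, 2.49 Å, is longer than C6-C2, 2.07 Å, and at the transition state of the exo ortho path, C6-C2 is further along than C8-C4. On the endo meta path, C8-C2 at the transition state of the endo meta path, 2.21 Å, is shorter than C6-C4, 2.28 Å.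

Now the atoms themselves, starting from the terminus that carries the ethyl group. At C8, in rising order of the charge on C8 at the transition state: the endo meta path, -0.10 e, and the exo meta path, -0.10 e, about the same; the endo ortho path, -0.07 e, and the exo ortho path, -0.06 e, about the same.

Does the charge on C8 at the transition state go along with the barrier here?

Among the four paths, in every pair that differs in both, the lower barrier in electronic energy above the separated molecules at ωB97M-V/def2-TZVP//B3LYP-D3(BJ)/def2-SVP in the gas phase goes with the less negative charge on C8 at the transition state.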